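Begin with what the forecaster could see, and what it could not. It had no number from the calculation: no barrier, no length. It had the drawn structures, the list of bonds that change, the level and the medium. You see the same drawing: `COC(OC)c1ccc[n:7][c:3]1[N:9]=[N+:2]=[N-:4]>>COC(OC)c1ccc[n:7]2[c:3]1[n:9][n:2][n:4]2`. The step drawn here, read from left to right, is an azide-tetrazole ring closure.

Walk through the labels with me. The azide hangs on C3 of the pyridine ring through N9, and its terminal nitrogen is N4. N7 is the ring nitrogen next to C3. The new bond is N7-N4, and it closes a five-membered ring of N7, C3, N9, N2 and N4. One bond forms and none breaks. The dimethyl acetal group stands on the ring carbon on the other side of C3.

What would you make of that? The forecaster pictured the azide lying on the side of N7 with N4 already close to it. It reasoned that the new bond would need only a short approach and a bend in the azide. It thought the main cost would be disrupting the linear conjugation of the azide and pulling electron density out of the lone pair on N7. The forecaster expected the acetal group to make N7 a slightly poorer nucleophile and to nudge the barrier up by a small amount. It reasoned that the product ring would gain stabilization and the starting ring would lose some. From this the forecaster concluded that the transition state would be central. The forecaster guessed a figure for the barrier and a figure for the N7-N4 distance at the transition state.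

Now open the calculation. How many stages does the route take? The path has a single stage. And how high is the climb? Unless something else is named, an energy here is an electronic energy at ωB97X-D/def2-TZVP on geometries from B3LYP-D3(BJ)/def2-SVP in the gas phase, and a barrier is counted from the minimum at the reactant end of the path. The calculation finds a barrier of 21.6 kcal/mol in electronic energy above the minimum at the reactant end of the path at ωB97X-D/def2-TZVP//B3LYP-D3(BJ)/def2-SVP in the gas phase. The blind forecast of 22.0 kcal/mol for the barrier in electronic energy above the minimum at the reactant end of the path at ωB97X-D/def2-TZVP//B3LYP-D3(BJ)/def2-SVP in the gas phase was 0.4 kcal/mol too high, which counts as a hit. Next comes a reaction energy in electronic energy between the minima at the two ends of the path at ωB97X-D/def2-TZVP//B3LYP-D3(BJ)/def2-SVP in the gas phase that comes to -3.6 kcal/mol.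

What about the geometry at the saddle point? The optimised structure has N7-N4 measuring 1.99 Å at the transition state. The forecast of 2.02 Å for N7-N4 was 0.03 Å too long, which counts as a hit. Your yardstick is N7-N4 measuring 1.35 Å at the product end of the path.

Let us look at the electrons too. The charges are IAO charges and the bond orders are of Wiberg's kind, in the IAO basis, at B3LYP-D3(BJ)/def2-SVP. The saddle point shows a bond order of 0.44 for N7-N4 at the transition state, a bond order of 1.18 for C3-N9 and a bond order of 2.10 for N2-N4. How far along is the new bond? N7-N4 stands at 36% of its change in bond order. The blind forecast that the transition state would be central does not hold: the saddle point is early.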